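Two bonds are at issue in `c12[C@]3(C(Nc1cccc2)=O)[C@@]1(C[N:1](C)CCC1=O)[C@H]([C@H](N3)c1ccccc1)c1ccccc1.[CH2:8](C=C)[Br:6]>>C=C[CH2:8][N@@+:1]1(C)CCC(=O)[C@]2(C1)[C@@H](c1ccccc1)[C@@H](c1ccccc1)N[C@@]21C(=O)Nc2ccccc21.[Br-:6]`: N1-C8 forms and C8-Br6 breaks. As drawn, the step is an SN2 attack on an alkyl halide by a tertiary amine. N1 is a ring nitrogen carrying a methyl group and two ring methylene carbons, and C8 is the methylene carbon of the allyl bromide that bears Br6. In the product N1 bears four carbon substituents and a positive formal charge, and Br6 stands apart as bromide. How high does the saddle point between these two sides stand? What kind of energy does that number mean, and from what is it counted? For the first figure, gas-phase electronic energy is meant, counted from the isolated molecules, if nothing else is said. OrbMol v2 (a neural network potential) yielded energies and coordinates. The calculation yields a barrier of 17.9 kcal/mol in electronic energy above the isolated molecules for this step. What changes when the vibrations enter the energy? Here the low modes are handled after Grimme: the entropy of each vibration lies between that of a harmonic oscillator and that of a free rotor, the softer the vibration the closer to the rotor, and zero-point energy and enthalpy stay harmonic. The same saddle point then carries a barrier of 32.7 kcal/mol in free energy (1 atm, 298 K, low modes treated after Grimme) above the separate molecules. The barrier counted from the separated molecules goes up by 14.8 kcal/mol as free energy is used instead of electronic energy. From where is the barrier counted? Two partners offer two zeros, the molecules apart and the pair that they form. Both zeros serve the same saddle point. The zero of the pair yields a barrier of 24.6 kcal/mol in electronic energy above the two partners' complex. From the two partners' complex the electronic barrier is 6.7 kcal/mol higher than from the separate molecules. The free-energy count on that zero comes to a barrier of 26.3 kcal/mol in free energy above the complex of the two partners. The path was followed from a single starting conformer. The potential approximates ωB97M-V in def2-TZVPD.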